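Here is the reaction I want to read: `N#CC[C:1]#[N+:2][S-:5].CO[C:4]1=[CH:8]CCC1=O>>CO[C@:4]12C(=O)CC[C@H:8]1[C:1](CC#N)=[N:2][S:5]2`. I begin on the left of that arrow, at the reactant end, where both partners still have every bond as drawn.

As drawn, from left to right, this step is a 1,3-dipolar cycloaddition of a nitrile sulfide to an alkene.

Take the nitrile sulfide first. Its reacting atoms are a chain of three: C1, N2 and S5. C1 is triple-bonded to N2, with a formal plus charge on N2 and a formal minus charge on S5. C1 also carries a methylene group, and that methylene carries a cyano group. The cyano group appears on the right of the arrow just as it does on the left.

Now the alkene partner. It is a five-membered ring holding a ketone. The ring double bond runs between C4 and C8. C4 carries a methoxy group and is joined to the ketone carbon, while C8 carries one hydrogen and is joined to a ring methylene.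

Now the right side of the arrow. The product has two five-membered rings sharing one bond, and that shared bond is the old ring double bond of the alkene, now drawn single. Two bonds form: C1-C8 and S5-C4. C8-C4 drops to a single bond. C1-N2, drawn triple on the left, is drawn double on the right. N2 still links C1 and S5. On the right, C4 holds four groups: the methoxy oxygen, S5, the ketone carbon and C8.

To follow all this I need energies and bond orders. Unless something else is named, an energy here is an electronic energy at B3LYP-D3(BJ)/def2-SVP in the gas phase, and a barrier is counted from the complex of the two partners. The bond orders are of Wiberg's kind, in the IAO basis.

The atoms to look at are C1 with C8, and S5 with C4. At 2% of the stretch of the path in which the bonds change the electronic energy at B3LYP-D3(BJ)/def2-SVP in the gas phase is 6.3 kcal/mol above the complex of the two partners, with C1-C8 at 2.57 Å (bond order 0.08), S5-C4 at 3.25 Å (0.03).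

Where does the transition state lie? The transition state lies at 17% of the stretch of the path in which the bonds change. Judged by how far the bond changes have come, the transition state is early.

How high is the transition state? The calculation gives a barrier in electronic energy above the complex of the two partners at B3LYP-D3(BJ)/def2-SVP in the gas phase that comes to 8.1 kcal/mol. Beside it stands a barrier in electronic energy above the complex of the two partners at ωB97M-V/def2-TZVP//B3LYP-D3(BJ)/def2-SVP in the gas phase that comes to 11.8 kcal/mol.

Do C1-C8 and S5-C4 change together or one after the other? Along the path S5-C4 lags behind C1-C8. C1-C8 is half changed at 28% of the stretch of the path in which the bonds change, and S5-C4 is half changed at 63% of that stretch.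

In how many stages does the path run? The path runs in one stage.

Turn again to C1-C8 and S5-C4, now at the other end of the stretch. At 99% of the stretch of the path in which the bonds change the electronic energy at B3LYP-D3(BJ)/def2-SVP in the gas phase is 31.0 kcal/mol below the complex of the two partners, with C1-C8 at 1.52 Å (bond order 0.98), S5-C4 at 2.05 Å (0.78).

The point at 99% of that stretch is not the path's end: its energy stands 4.0 kcal/mol above the minimum at the product end of the path. The whole step has a reaction energy in electronic energy between the minima at the two ends of the path at B3LYP-D3(BJ)/def2-SVP in the gas phase that comes to -35.0 kcal/mol. For steps of this kind the more reliable ωB97M-V/def2-TZVP puts the reaction energy about 10 kcal/mol lower than B3LYP-D3(BJ)/def2-SVP does, which would make it about -45 kcal/mol for this step.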